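Start with the groups that you can read off at the reacting atoms in this drawing: `COc1ccc(/[CH:6]=[CH:4]/[CH2:2][O:8][C:9](C(Cl)(Cl)Cl)=[NH:1])cc1>>COc1ccc([C@@H:6]([CH:4]=[CH2:2])[NH:1][C:9](C(Cl)(Cl)Cl)=[O:8])cc1`. As drawn, from left to right, this step is a [3,3]-sigmatropic rearrangement of an allylic imidate to an amide (the Overman type). What do you have on the left? An allylic imidate, and you can walk along it atom by atom. At one end, C6 carries a para-methoxyphenyl ring and one hydrogen, and a double bond joins it to C4. C4 has one hydrogen of its own and a single bond to C2, a methylene carbon. C2 is bonded to O8, and O8 to C9. C9 bears a trichloromethyl group and a double bond to N1, and N1 has one hydrogen. What do you have on the right? An amide, with its carbonyl carbon C9 bearing the trichloromethyl group and its nitrogen N1 bearing one hydrogen and C6. Which bonds are new, and which are gone? N1-C6 forms and O8-C2 breaks: the nitrogen is now bonded to the carbon that bears the ring, and C2 has no oxygen on it. Along the carbon chain, C4-C6 drops to a single bond and C2-C4 rises to a double bond, which gives a terminal vinyl group with C2 as its methylene end. In the other fragment, N1-C9 drops to a single bond and C9-O8 rises to a double bond. And what sits at C6 on the product side? Four different groups: the methoxyphenyl ring, one hydrogen, N1 and C4, and the drawing gives this stereocentre one defined configuration. The comparison is of electronic energies in the gas phase; both levels are run on one set of geometries, from B3LYP-D3(BJ)/def2-SVP; each reaction energy is taken between the reactant and the product, each at its lowest located minimum. The reaction energy of this step is -15.8 kcal/mol at B3LYP-D3(BJ)/def2-SVP, -15.4 kcal/mol at ωB97M-V/def2-TZVP; that is a shift of +0.4 kcal/mol. For this class (279 counted steps), the median shift is +2.6 kcal/mol and eight of ten fall between +0.6 kcal/mol and +4.7 kcal/mol; this step, one of those counted, lies under that span. For a further step in this class, the class's rule gives that step's reaction energy at ωB97M-V/def2-TZVP as the one at B3LYP-D3(BJ)/def2-SVP plus 2.6 kcal/mol, allowing 2.1 kcal/mol, that span's farthest reach from its median; what the margin covers is the shift's spread among the counted steps, not the error of either level. This step by the rule: -15.8 kcal/mol plus 2.6 kcal/mol comes to -13.2 kcal/mol; at ωB97M-V/def2-TZVP the calculation gives -15.4 kcal/mol; the two values lie 2.2 kcal/mol apart, outside the margin.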